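`C[C:1](=[CH2:7])[CH2:3][S@@:4](C)=[N:2]C(=O)CC#N`

On S4 sit a methyl group, the allylic methylene carbon C3 and the nitrogen N2, which is bound to sulfur by a double bond as drawn. N2 carries an acyl group, and the carbon next to its carbonyl bears a cyano group. C3 is bonded to C1, which carries a methyl group and a double bond to the methylene end C7. The reaction as drawn is `C[C:1](=[CH2:7])[CH2:3][S@@:4](C)=[N:2]C(=O)CC#N>>C[C:1]([CH2:7][N:2](C(=O)CC#N)[S:4]C)=[CH2:3]`. As drawn, from left to right, this step is a [2,3] rearrangement of an allyl sulfilimine to an N-allyl sulfenamide. C7-N2 forms and C3-S4 breaks. C7-C1 drops to a single bond, and C1-C3 rises to a double bond. The sulfur-nitrogen link stays in place, drawn single on the product side, and S4 keeps its methyl group.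

The forecaster pictured one cyclic transition state holding N2, C7, C1, C3 and S4, and it concluded that the path would run in one stage with no intermediate. The forecaster reasoned that the acyl group and its cyano group would drain electron density from N2. Such a weak nucleophile should be slow to commit to C7, and the forecaster expected C3-S4 to loosen before C7-N2 developed much. The forecaster judged that the neutral product should lie well below the reactant, and it inferred an early transition state that would still look like the reactant. The forecaster thought that the deactivated nitrogen would push the barrier up a little.

For the path itself, here the level is B3LYP-D3(BJ)/def2-SVP in the gas phase, energies are told in electronic energy and a barrier is measured from the minimum at the reactant end of the path, save where something else is named. Throughout, bond orders are Wiberg bond orders in the IAO basis. The two distances to follow are N2 to C7 and C3 to S4: at 1% of the stretch of the path in which the bonds change, the electronic energy at B3LYP-D3(BJ)/def2-SVP in the gas phase is 4.3 kcal/mol above the minimum at the reactant end of the path, with C7-N2 at 2.94 Å (bond order 0.02), C3-S4 at 1.91 Å (0.80).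

Where does the transition state lie? The transition state comes at 49% of the stretch of the path in which the bonds change. How high is the climb to it? It comes out as a barrier that comes to 18.1 kcal/mol in electronic energy above the minimum at the reactant end of the path at ωB97M-V/def2-TZVP//B3LYP-D3(BJ)/def2-SVP in the gas phase. Beside it stands a barrier that comes to 9.1 kcal/mol in electronic energy above the minimum at the reactant end of the path at B3LYP-D3(BJ)/def2-SVP in the gas phase. The blind forecast of 21.0 kcal/mol for the barrier in electronic energy above the minimum at the reactant end of the path at B3LYP-D3(BJ)/def2-SVP in the gas phase was 11.9 kcal/mol too high. For the position of the saddle point, the blind forecast that the transition state would be early holds: early or late is judged here by the bond orders: on average the two forming and breaking bonds have come 32% of their way at the transition state (early under 40%, late over 60%), which makes it early; the place on the way, in per cent of the stretch, is a second measure.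

Do C3-S4 and C7-N2 change together or one after the other? C3-S4 is half changed at 53% of the stretch of the path in which the bonds change, and C7-N2 is half changed at 70% of that stretch. The blind forecast that C3-S4 would change before C7-N2 along the path holds: along the path C7-N2 lags behind C3-S4. The forecast that the path would run in one stage holds: the path has a single stage.

Again the bonds to read are C7-N2 and C3-S4: at 50% of the stretch of the path in which the bonds change, the electronic energy at B3LYP-D3(BJ)/def2-SVP in the gas phase is 9.0 kcal/mol above the minimum at the reactant end of the path, with C7-N2 at 2.36 Å (bond order 0.21), C3-S4 at 2.27 Å (0.48). The path goes on beyond the point at 50% of that stretch: the energy there is still 43.6 kcal/mol above the minimum at the product end of the path. The calculation gives a reaction energy of -34.6 kcal/mol in electronic energy between the minima at the two ends of the path at B3LYP-D3(BJ)/def2-SVP in the gas phase. The def2-SVP basis is too small for the bonds of oxidised sulfur. B3LYP-D3(BJ)/def2-SVP puts this step's reaction energy too low: on the same geometries ωB97M-V/def2-TZVP gives -26.1 kcal/mol.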